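In `C/[N:9]=[N+:7](\C)[N-:4]C(=O)C(F)(F)F.N#CC[C:6]#[CH:8]>>C[N:9]1[N:7](C)[N:4](C(=O)C(F)(F)F)[C:6](CC#N)=[CH:8]1`, two bonds have to be made, N9-C8 and N4-C6, and the drawn structures show no bond that breaks outright. As drawn, from left to right, this step is a 1,3-dipolar cycloaddition of an azimine to an alkyne.

The azimine is an open chain of three nitrogen atoms. N9 carries a methyl group and is joined to N7 by a double bond. N7 carries the second methyl group and the formal positive charge, and a single bond joins it to N4. N4 carries the formal negative charge and a trifluoroacetyl group, whose carbonyl carbon is bonded to N4 and also bears a trifluoromethyl group. The alkyne has its triple bond between C6 and C8. C8 is the terminal carbon and bears one hydrogen. C6 bears a methylene group, and that methylene group carries the cyano group.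

The two ends of the nitrogen chain, N9 and N4, are the atoms that take up the two alkyne carbons. N9 pairs with C8, and N4 pairs with C6. This pairing places the hydrogen-bearing carbon next to the methyl-bearing N9, and the carbon with the cyanomethyl side chain next to the acylated N4. N9-N7 drops to a single bond. C8-C6 drops to a double bond. N7-N4 is drawn as a single bond on both sides of the arrow. The carbonyl group and the cyano group lie outside the reacting atoms and are drawn unchanged.

The product is new in its ring, closed through N9, N7, N4, C6 and C8. Each of the three nitrogen atoms now bears three single bonds, and the drawing has no formal charge left.

Counted from the separated molecules; in this class two molecules meet at the saddle point; all at B3LYP-D3(BJ)/def2-SVP, geometries and harmonic frequencies too, as ideal gases at 298.15 K and 1 atm each. The Gibbs free energy of activation is the electronic barrier plus the changes in zero-point energy and thermal enthalpy, plus the entropy term, which is minus the temperature times the change in entropy. The barrier goes from 2.1 kcal/mol in electronic energy to 16.9 kcal/mol in free energy: by +14.8 kcal/mol. By itself the entropy term is +14.3 kcal/mol: two molecules that moved freely are one unit at the saddle point, and that motion is now vibration. Four in five of 338 counted reactions of the class show a correction from +12.1 kcal/mol to +14.7 kcal/mol, median +13.7 kcal/mol; here it lies over that range. For a further reaction of the class: its electronic barrier plus 13.7 kcal/mol, margin 1.6 kcal/mol: enough in at least four of five counted reactions. 2.1 kcal/mol plus 13.7 kcal/mol makes 15.8 kcal/mol; computed: 16.9 kcal/mol; the gap, 1.1 kcal/mol, lies inside the margin; the margin is the longer of that range's two sides from the median, so a reaction beyond the end nearer the median can still lie inside it.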